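Which bonds have to be made, and which have to change their order, in `CC[C:9]1=[CH:8][CH:3]=[CH:4]C1.N#C[C:6]#[C:5]C#N>>CC[C@@:9]12C[C@@H:4]([CH:3]=[CH:8]1)[C:5](C#N)=[C:6]2C#N`?

As drawn, from left to right, this step is a Diels-Alder reaction with an alkyne as the dienophile.

C9-C6 and C4-C5 have to be made, and these are the two bonds that form. No bond between the labelled atoms is lost outright, and the other four changes are changes of order. C6-C5 goes from a triple bond to a double bond, C9-C8 and C3-C4 each drop to a single bond, and C8-C3 rises to a double bond.

The molecule on the left is a cyclopentadiene with an ethyl group. Its five-membered ring holds the double bonds C9-C8 and C3-C4, joined by the single bond C8-C3, and an unlabelled methylene carbon closes the ring between C4 and C9. C9 carries the ethyl group and no hydrogen, whereas C4 carries one hydrogen. C8 and C3, the inner carbons of the diene, each carry one hydrogen. The partner is dicyanoacetylene: C5 and C6 are the two carbons of its triple bond, and each carries one cyano group. C6 is the carbon that meets C9, and C5 is the carbon that meets C4. At the saddle point the reacting atoms C9, C8, C3, C4, C5 and C6 form a ring of six atoms.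

What is new in the product is a bicyclic frame: the old methylene carbon now bridges C9 and C4, which are also linked through C8 and C3 on one side and through C6 and C5 on the other. C9 now bears four carbons, and C4 bears three carbons and its hydrogen. C6 and C5 keep their cyano groups across a double bond.

The geometries come from B3LYP-D3(BJ)/def2-SVP; the barriers, electronic energies in the gas phase, count from the separated molecules.

Between M06-2X/def2-TZVP and ωB97M-V/def2-TZVP this step's barrier moves by -0.5 kcal/mol: from 8.9 kcal/mol to 8.4 kcal/mol.

The class's own record, 78 steps computed alike: a median move of +0.1 kcal/mol, eight of ten from -0.5 kcal/mol to +0.7 kcal/mol: this step lies at the lower edge of that span.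

Between M06-2X/def2-TZVP and ωB97M-V/def2-TZVP the class's median move is small, +0.1 kcal/mol: on a next step of this class computed alike it is the allowance that counts: 0.6 kcal/mol around the barrier at M06-2X/def2-TZVP with the median added, as in eight of ten or more of these steps.

For this step the sum is 9.0 kcal/mol and the barrier at ωB97M-V/def2-TZVP 8.4 kcal/mol: 0.6 kcal/mol apart, within the allowance; without the median added the miss is 0.5 kcal/mol; this step is one of the 78 steps counted.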